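Student: How high is the barrier when `[H]/[N:2]=[C:7](/O)[CH:6](C)[CH:4]=[CH2:8]` falls apart into `C/C=C\C` and `N#CO`, and what does the transition state look like?

Tutor: Let me begin with somebody who saw only the structures and had no number at hand. The forecaster pictured a fragmentation in which the reacting atoms close a ring of six at the saddle point. The forecaster reasoned that cutting a carbon-carbon single bond while a hydrogen moves from nitrogen to carbon would cost a great deal of energy. It reasoned that the hydroxyl group on C7 should push electron density into the tightening carbon-nitrogen bond. The forecaster thought that the methyl group on C6 would slightly stabilise the developing double bond there, so it expected a barrier somewhat under that of a pure hydrocarbon case. For the geometry, the forecaster expected C6-C7 to be stretched past its normal length yet still short of separation. The hydrogen was expected to lie roughly midway between N2 and C8. The forecaster thought that the hydrogen transfer would run a little ahead of the carbon-carbon cleavage, and it guessed the H2-N2 distance from that. Finally, the forecaster assumed that the changes in bond order would be spread evenly around the ring, so it expected a central transition state.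

Now read the drawn structures yourself. In the labelled reaction `C[CH:6]([CH:4]=[CH2:8])/[C:7](O)=[N:2]\[H]>>C/[CH:6]=[CH:4]\[CH3:8].O[C:7]#[N:2]`, H2 leaves N2 and arrives at the terminal carbon, which means that H2-N2 breaks and C8-H2 forms. The bond C6-C7 breaks and sets the two fragments free. C4-C6 rises to a double bond, C7-N2 rises to a triple bond, and C8-C4 drops to a single bond. The atoms N2, H2, C8, C4, C6 and C7 make up the ring of six.

What does the calculation give for this? On the shape of the route, the path runs in one stage. The starting structure has an H2-N2 distance of 1.02 Å at the reactant end of the path and a C6-C7 distance of 1.52 Å. At the saddle point the calculation finds C8-H2 at 1.25 Å and H2-N2 at 1.51 Å and C6-C7 at 2.00 Å at the transition state. To judge how far the bonds have gone we need bond orders, and here charges are IAO charges and bond orders are Wiberg bond orders in the IAO basis, at B3LYP-D3(BJ)/def2-SVP. The calculation gives a C8-H2 bond order of 0.59 at the transition state, an H2-N2 bond order of 0.29 and a C6-C7 bond order of 0.42. Around the rest of the ring it gives a C7-N2 bond order of 2.33, a C4-C6 bond order of 1.45 and a C8-C4 bond order of 1.29. Expressed as progress, on average the three forming and breaking bonds stand at 62% of their change in bond order.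

That brings us to your question about the height. A word on the convention: what follows is electronic energy at ωB97M-V/def2-TZVP on geometries from B3LYP-D3(BJ)/def2-SVP in the gas phase wherever nothing else is named, with each barrier counted from the minimum at the reactant end of the path. The calculation gives a barrier of 60.9 kcal/mol in electronic energy above the minimum at the reactant end of the path at ωB97M-V/def2-TZVP//B3LYP-D3(BJ)/def2-SVP in the gas phase. For the whole step it gives a reaction energy of 27.8 kcal/mol in electronic energy between the minima at the two ends of the path at ωB97M-V/def2-TZVP//B3LYP-D3(BJ)/def2-SVP in the gas phase.

Now we can go through the forecast item by item. On the barrier: the blind forecast of 46.0 kcal/mol for the barrier in electronic energy above the minimum at the reactant end of the path at ωB97M-V/def2-TZVP//B3LYP-D3(BJ)/def2-SVP in the gas phase came out 14.9 kcal/mol too low. On the bond from nitrogen to hydrogen: the blind forecast of 1.35 Å for H2-N2 at the transition state came out 0.16 Å too short. On the carbon-carbon bond: the forecast of 2.15 Å for C6-C7 came out 0.15 Å too long, which counts as a hit. On the position of the saddle point along the route: the blind forecast that the transition state would be central does not hold: the saddle point is late.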